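In `Cl/[CH:6]=[CH:9]\[CH:5]=[CH2:8].N#C[C:4]#[C:7]C#N>>N#C[C:4]1=[C:7](C#N)[C@@H:6](Cl)[CH:9]=[CH:5][CH2:8]1` two bonds have to be made, C8-C4 and C6-C7, and three others have to give up bond order: C4-C7, C8-C5 and C9-C6. The step drawn here, read from left to right, is a Diels-Alder reaction with an alkyne as the dienophile. The diene is `[CH2:8]=[CH:5]/[CH:9]=[CH:6]\Cl`, a chain of four carbons running C8, C5, C9, C6. Its C8 end is a methylene carbon with two hydrogens, and C5 and C9 each carry one hydrogen. Its C6 end carries one hydrogen and one chlorine, and the chlorine stands cis to C5 across the C6-C9 double bond. The alkyne is `N#C[C:4]#[C:7]C#N`. C4 and C7 are joined by the triple bond, and each bears one cyano group and nothing else. C4 and C7 carry identical groups, so the alkyne offers the diene two equivalent ends. As drawn, the methylene end C8 bonds to C4, and the chlorine-bearing end C6 bonds to C7. C4-C7 drops to a double bond, C8-C5 drops to a single bond, C9-C6 drops to a single bond, and C5-C9 rises to a double bond. No bond breaks outright, and the chlorine and the two cyano groups stay on the carbons that carry them in the starting molecules. At the saddle point the reacting atoms C8, C5, C9, C6, C7 and C4 form a ring of six atoms. The product is a ring of six carbons with its double bonds at C4-C7 and C5-C9, and the new stereocentre at C6 carries the chlorine and one hydrogen. Both barriers are electronic energies in the gas phase, counted from the separated molecules, on geometries from B3LYP-D3(BJ)/def2-SVP. From B3LYP-D3(BJ)/def2-SVP to ωB97M-V/def2-TZVP this step's barrier goes from 17.2 kcal/mol to 22.2 kcal/mol: by +5.0 kcal/mol. Of its class 78 steps are computed alike: for them that move has a median of +5.5 kcal/mol, and eight of ten lie between +3.9 kcal/mol and +7.8 kcal/mol: this step lies inside that span. In eight of ten or more of these steps the class's median, added to the barrier at B3LYP-D3(BJ)/def2-SVP, gave the barrier at ωB97M-V/def2-TZVP to within 2.3 kcal/mol: on a next step of the class computed alike allow for that much. On this step itself 17.2 kcal/mol with the median added gives 22.7 kcal/mol, 0.5 kcal/mol from the 22.2 kcal/mol at ωB97M-V/def2-TZVP: within that allowance.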